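We stand at the reactant end of the path, where every bond is still as drawn, and we put the whole reaction on the board: `CC(C)[N:3]=[N+:2]=[N-:1].CC/[CH:6]=[CH:4]/C=O>>CC[C@H:6]1[N:1]=[N:2][N:3](C(C)C)[C@@H:4]1C=O`. As drawn, from left to right, this step is a 1,3-dipolar cycloaddition of an azide to an alkene.

Let us walk along the azide. N3 carries the isopropyl group and is joined to N2; N2 bears the formal positive charge and is joined to N1; N1, at the open end of the chain, bears the formal negative charge. The other molecule has the double bond C4-C6. C4 carries the aldehyde group, C6 carries the ethyl group, and these two groups are drawn trans across that double bond.

Now the right-hand side. N3 is joined to C4 and N1 is joined to C6, so a ring of five atoms closes: N1, N2, N3, C4 and C6. Two bonds form, N3-C4 and N1-C6. C4-C6 drops to a single bond, and N3-N2 drops to a single bond too. N2-N1 is drawn double on both sides. The isopropyl group stays on N3, now a ring atom, and the aldehyde and ethyl groups stay on their carbons.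

The drawings leave the energies open, and for those we turn to the calculation. Here the level is B3LYP-D3(BJ)/def2-SVP in the gas phase, energies are told in electronic energy and a barrier is measured from the complex of the two partners, save where something else is named. By bond order is meant the Wiberg bond order in the IAO basis.

We keep our eyes on N3 with C4 and on N1 with C6. Once 1% of the stretch of the path in which the bonds change lies behind, the electronic energy at B3LYP-D3(BJ)/def2-SVP in the gas phase has come to 8.5 kcal/mol above the complex of the two partners; N3-C4 measures 2.56 Å (bond order 0.04), N1-C6 measures 2.61 Å (0.06).

Where on this stretch does the transition state lie? The transition state is reached at 49% of the stretch of the path in which the bonds change.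

How high is it? The calculation gives a 19.5 kcal/mol barrier at B3LYP-D3(BJ)/def2-SVP in the gas phase, in electronic energy, above the complex of the two partners. Right beside it stands a 23.3 kcal/mol barrier at ωB97M-V/def2-TZVP//B3LYP-D3(BJ)/def2-SVP in the gas phase, in electronic energy, above the complex of the two partners.

And how far along is this transition state, counted in bond order? At the transition state the two forming bonds stand, on average, at 38% of their change in bond order; under 40% counts as early and over 60% as late, so it is early; the per cent of the stretch measures something else, the place on the way.

Its shape is s-trans: the carbonyl group on C4 has its oxygen on the side of its bond to C4 away from the double bond C4-C6, and the reacting atoms form a ring of five atoms. The path has a single stage.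

Back to N3-C4 and N1-C6, the two forming bonds: once 50% of the stretch of the path in which the bonds change lies behind, the electronic energy at B3LYP-D3(BJ)/def2-SVP in the gas phase has come to 19.5 kcal/mol above the complex of the two partners; N3-C4 measures 2.12 Å (bond order 0.34), N1-C6 measures 2.02 Å (0.45).

The path goes on beyond the point at 50% of that stretch: the energy there is still 36.6 kcal/mol above the minimum at the product end of the path. For the step as a whole we have a reaction energy of -17.1 kcal/mol at B3LYP-D3(BJ)/def2-SVP in the gas phase, in electronic energy, between the minima at the two ends of the path.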